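Problem. Consider the rearrangement `[H]/[N:2]=[CH:4]\C(=C)[C:3](C)([OH:6])[CH:8]=C>>C=C([CH:4]([NH2:2])[CH:8]=C)[C:3](C)=[O:6]`, in which one molecule gives one molecule. The level is B3LYP-D3/TZVP in the gas phase and the energies are given in electronic energy, unless something else is named; a barrier is counted from the reactant as the data set optimised it on its own. The RGD1 data set reports no path followed from this saddle point at a DFT level; it assigned the saddle point to this reaction with a trained classifier; the energies, at B3LYP-D3/TZVP, are the set's own, and the bond orders and charges are ours, at B3LYP-D3(BJ)/def2-SVP on the set's geometries. How high is the barrier, and which of the two new bonds, C4-C8 or N2-H6, is further along at the transition state?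

Solution. What has to be known before anything else is which bonds differ between the two drawn structures. In the reactant, C3 carries a methyl group, the hydroxyl group made of O6 and H6, the vinyl group attached through C8, and the substituted alkene carbon that also holds the imine carbon C4. In the product, C8 sits on C4, N2 holds the former H6 as part of an amino group, and C3 is a ketone carbon. Two bonds are made and two are lost: C4-C8 forms, N2-H6 forms, C3-C8 breaks and O6-H6 breaks. Alongside these, C3-O6 rises to a double bond and C4-N2 drops to a single bond.

What shape does the saddle point have? The reacting atoms N2, C4, C8, C3, O6 and H6 form a ring of six atoms. A ring alone says nothing about how the changes are shared among its members, and that needs numbers with a stated meaning: the charges are IAO charges and the bond orders are of Wiberg's kind, in the IAO basis, at B3LYP-D3(BJ)/def2-SVP on the data set's geometries.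

How close are the atoms at the saddle point? The calculation gives 1.80 Å for C4-C8 and 1.82 Å for N2-H6 and 2.00 Å for C3-C8 and 1.01 Å for O6-H6 at the transition state. Distances between unlike pairs of atoms are hard to weigh against one another. What do the bond orders say about the two new bonds? By the calculation, the bond order of C4-C8 at the transition state, 0.62, is larger than that of N2-H6, 0.15. Set against each bond's own change between reactant and product: C4-C8 has made 62% of its change in bond order at the transition state, and N2-H6 has made 16% of its change in bond order. That answers the second part of the problem: at the transition state, C4-C8 is further along than N2-H6.

What of the two bonds that are lost? For them, the bond order of C3-C8 at the transition state, 0.44, is smaller than that of O6-H6, 0.71. As shares of change, C3-C8 has made 55% of its change in bond order at the transition state, and O6-H6 has made 18% of its change in bond order.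

Where does the saddle point stand between the two sides as a whole? The calculation finds that on average the four forming and breaking bonds stand at 38% of their change in bond order, and the transition state is early.

Now the height. For the forward direction the calculation gives a barrier of 76.8 kcal/mol in electronic energy at B3LYP-D3/TZVP in the gas phase (above the reactant as the data set optimised it on its own). How do the two sides compare in energy? The calculation gives a reaction energy of -10.4 kcal/mol in electronic energy at B3LYP-D3/TZVP in the gas phase (between the molecules of the two sides, each as the data set optimised it on its own). The way back then faces an 87.2 kcal/mol reverse barrier in electronic energy at B3LYP-D3/TZVP in the gas phase (above the product as the data set optimised it on its own).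

Answer: a barrier of 76.8 kcal/mol in electronic energy at B3LYP-D3/TZVP in the gas phase (above the reactant as the data set optimised it on its own); C4-C8 further along than N2-H6 at the transition state.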